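The bonds to account for stand in the labelled reaction `c1n([C@@H]2S[C@H]([C@@H]([C@H](NC([C@H](CO)N)=O)[C@@](OCC(F)(F)F)([NH2+:8]CCC)[O-:9])O)[C@H](O)[C@H]2O)c(=O)n(c(=O)c1)C.[O:3]=[c:7]1cccc[nH:5]1>>[C@H]1([C@@H](O)[C@@H](S[C@@H]1[C@H](O)[C@H](NC([C@@H](N)CO)=O)[C@]([OH:9])([NH:8]CCC)OCC(F)(F)F)n1ccc(n(C)c1=O)=O)O.c1cc[c:7]([n:5]c1)[OH:3]`. Two bonds form, O9-H5 and H8-O3, and two break, N8-H8 and N5-H5. The step is a proton relay via 2-pyridone which converts a zwitterionic tetrahedral adduct into the neutral one.

Which groups sit on the reacting atoms of the substrate? N8 bears the formal positive charge, a propyl group and two hydrogens, one of them H8. O9 bears the formal negative charge. Both are joined to one tetrahedral carbon, which also holds a trifluoroethoxy group and a side chain ending in a five-membered ring with sulfur in it.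

What does the pyridone bring? It is a six-membered ring. H5 sits on N5, and both N5 and O3 are joined to C7. H5 leaves N5 for O9, and H8 leaves N8 for O3. In the product O3 carries the former H8, and O3-C7 becomes single. In the other product neither N8 nor O9 bears a formal charge.

What are the lengths of the bonds that have to break? The reactants have N8-H8 measuring 1.05 Å at the start of the path and N5-H5 measuring 1.04 Å in the path's first minimum.

Where do the two hydrogens stand at the transition state? H5 lies between N5 and O9, with N5-H5 of length 1.17 Å in the transition state and O9-H5 measuring 1.33 Å in the transition structure. H8 lies between N8 and O3, with N8-H8 of length 1.34 Å at the saddle point and H8-O3 measuring 1.17 Å at the saddle. For comparison, the products have O9-H5 measuring 1.00 Å at the product end and H8-O3 measuring 1.00 Å at the product end.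

What do the bond orders say of these same four bonds, and of the carbonyl? Bond orders are of Wiberg's kind, computed with GFN2-xTB. Around H5 the calculation yields a bond order of 0.58 for N5-H5 in the transition structure and a bond order of 0.30 for O9-H5. Around H8 there is a bond order of 0.37 for N8-H8 and a bond order of 0.50 for H8-O3. The carbonyl of the pyridone shows a bond order of 1.29 for O3-C7.

What is the barrier, and what is the energy balance of the step? A neural network potential named OrbMol v2 yielded energies and coordinates. Gas-phase free energy (low modes treated after Grimme, at 298 K and 1 atm) is meant, measured from the minimum on the reactant side, unless noted; at the start of the path the molecules form a single complex. The calculation shows a barrier of 1.8 kcal/mol. For the step as a whole there is a reaction energy of -1.5 kcal/mol, from the first minimum to the last, with the products still together as one complex. One initial conformer stands behind the barrier. The potential aims to copy ωB97M-V/def2-TZVPD. To match DFT on steps of this kind, the energy of the saddle point was lowered by three tenths of a kcal/mol.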